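Look at what sits around the reacting atoms in `C1C[N+:2]([O-:7])=[CH:8]C1.CCOC[C:4]#[CH:3]>>CCOC[C:4]1=[CH:3][C@H:8]2CCC[N:2]2[O:7]1`. The ring partner is a five-membered ring. N2 carries a formal positive charge and bears O7, which carries the negative charge. C8 is a ring carbon with one hydrogen, double-bonded to N2, and a ring methylene group stands next to it. In the other partner, C3 is the open end of the triple bond and holds a hydrogen. C4 bears the ethoxymethyl group. Two bonds form, C8-C3 and O7-C4, while C8-N2 drops to a single bond and C3-C4 to a double bond. At the transition state the reacting atoms form a ring of five atoms.

As drawn, from left to right, this step is a 1,3-dipolar cycloaddition of a nitrone to an alkyne.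

The forecaster reasoned that the ethoxymethyl group would act on the triple bond's orbitals very little. It reasoned that the alkyne was unactivated and that bending it would cost some energy as the new bonds formed. The forecaster reasoned that two pi bonds would be traded for two sigma bonds as a ring closed, and it expected a strongly exothermic step. It thought the new ring with its remaining double bond would temper that gain somewhat.

Unless something else is named, barriers are counted from the separated molecules and given in electronic energy, in the gas phase, at ωB97M-V/def2-TZVP//B3LYP-D3(BJ)/def2-SVP. The calculation gives a 12.1 kcal/mol barrier in electronic energy above the separated molecules at ωB97M-V/def2-TZVP//B3LYP-D3(BJ)/def2-SVP in the gas phase. On the height of the climb, the blind forecast of 15.0 kcal/mol for the barrier in electronic energy above the separated molecules at ωB97M-V/def2-TZVP//B3LYP-D3(BJ)/def2-SVP in the gas phase was 2.9 kcal/mol too high.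

With zero-point energy included, the step shows a 13.1 kcal/mol barrier in electronic energy with zero-point energy above the separated molecules at ωB97M-V/def2-TZVP//B3LYP-D3(BJ)/def2-SVP in the gas phase. Enthalpy brings a 12.7 kcal/mol barrier in enthalpy above the separated molecules at ωB97M-V/def2-TZVP//B3LYP-D3(BJ)/def2-SVP in the gas phase. Free energy is the next kind to look at, and here the step has a 24.8 kcal/mol barrier in free energy (harmonic, 1 atm) above the separated molecules at ωB97M-V/def2-TZVP//B3LYP-D3(BJ)/def2-SVP in the gas phase. Put as a shift, the barrier, counted from the separated molecules, rises by 12.7 kcal/mol when free energy (harmonic, 1 atm) takes the place of electronic energy at B3LYP-D3(BJ)/def2-SVP in the gas phase. A different treatment of the low modes yields a 26.1 kcal/mol barrier in free energy (low modes after Grimme, 1 atm) above the separated molecules at ωB97M-V/def2-TZVP//B3LYP-D3(BJ)/def2-SVP in the gas phase.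

The standard state says at what concentration each molecule is counted: for a dissolved species that is by convention a set molar concentration, where the gas convention uses a set pressure. On the molar footing the harmonic treatment has a 22.9 kcal/mol barrier in free energy (harmonic, 1 M) above the separated molecules at ωB97M-V/def2-TZVP//B3LYP-D3(BJ)/def2-SVP in the gas phase. The low-mode treatment has a 24.2 kcal/mol barrier in free energy (low modes after Grimme, 1 M) above the separated molecules at ωB97M-V/def2-TZVP//B3LYP-D3(BJ)/def2-SVP in the gas phase.

Now for where the step leads. The path closes with a reaction energy of -44.1 kcal/mol in electronic energy between the minima at the two ends of the path at B3LYP-D3(BJ)/def2-SVP in the gas phase. It also has a reaction energy of -46.3 kcal/mol in electronic energy between the minima at the two ends of the path at ωB97M-V/def2-TZVP//B3LYP-D3(BJ)/def2-SVP in the gas phase. The separated molecules give a reaction energy of -50.9 kcal/mol in electronic energy between the separate, relaxed molecules of the two sides at ωB97M-V/def2-TZVP//B3LYP-D3(BJ)/def2-SVP in the gas phase. The blind forecast of -40.0 kcal/mol for the reaction energy in electronic energy between the separate, relaxed molecules of the two sides at ωB97M-V/def2-TZVP//B3LYP-D3(BJ)/def2-SVP in the gas phase was 10.9 kcal/mol too high.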